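Reactant end: two separate molecules, every bond as drawn on the left of `COc1ccc([C:3]#[N+:2][O-:6])cc1.C[C:1]#[C:4]Br>>COc1ccc(-[c:3]2[n:2][o:6][c:1](C)[c:4]2Br)cc1`. The step drawn here, read from left to right, is a 1,3-dipolar cycloaddition of a nitrile oxide to an alkyne.

Reading the left side. In the first molecule C3 carries the methoxyphenyl ring and is triple-bonded to N2, N2 is bonded to O6, and the formal charges sit plus on N2 and minus on O6. In the second molecule C1 and C4 share the triple bond, with the methyl group on C1 and the bromine on C4.

Reading the right side. It holds a ring of five atoms. Going round it: C3, N2, O6, C1, C4, and back to C3.

Two bonds form: C3-C4, between the carbon with the aryl ring and the carbon with the bromine, and O6-C1, between the oxygen and the carbon with the methyl group. So the bromine ends up on the ring carbon next to C3, and the methyl group on the ring carbon next to O6. C3-N2 and C4-C1 are triple bonds on the left and ring bonds on the right. The methoxy group stays as it is on both sides.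

The energies need a convention: the setting, unless another is named: electronic energy, B3LYP-D3(BJ)/def2-SVP, the gas phase, with a barrier measured from the complex of the two partners. For the bonds, charges are IAO charges and bond orders are Wiberg bond orders in the IAO basis.

Where does the transition state lie? The transition state comes at 24% of the stretch of the path in which the bonds change. Judged by how far the bond changes have come at the transition state, 18% on average (under 40% early, over 60% late), the transition state is early; the per cent of the stretch says where it lies on the way, which is another measure.

What do C3-C4 and O6-C1 look like at that point, and what energy does it have? The point at 24% of the stretch of the path in which the bonds change has an electronic energy at B3LYP-D3(BJ)/def2-SVP in the gas phase of 19.0 kcal/mol above the complex of the two partners, with 2.28 Å for C3-C4 (bond order 0.24), 2.30 Å for O6-C1 (0.19).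

How high is the barrier? It comes to a 19.0 kcal/mol barrier above the complex of the two partners, in electronic energy at B3LYP-D3(BJ)/def2-SVP in the gas phase. Beside it stands a 20.8 kcal/mol barrier above the complex of the two partners, in electronic energy at ωB97M-V/def2-TZVP//B3LYP-D3(BJ)/def2-SVP in the gas phase. The path has a single stage.

What have C3-C4 and O6-C1 become on the product side of the transition state? The point at 76% of the stretch of the path in which the bonds change has an electronic energy at B3LYP-D3(BJ)/def2-SVP in the gas phase of 27.1 kcal/mol below the complex of the two partners, with 1.62 Å for C3-C4 (bond order 0.99), 1.77 Å for O6-C1 (0.78).

At 76% of that stretch the path is not yet at its end: the energy there lies 48.0 kcal/mol above the minimum at the product end of the path. The step carries a -75.1 kcal/mol reaction energy between the minima at the two ends of the path, in electronic energy at B3LYP-D3(BJ)/def2-SVP in the gas phase.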